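The bonds to be made and broken stand in the reaction `[H]/N=[CH:9]/[C:8](=C)C.C[NH:4]N>>C=[C:8](C)[N:4](C)N.N=[CH2:9]`: H4-C9 and N4-C8 form, N4-H4 and C8-C9 break. The bonds that change in this step: a carbon-hydrogen bond forms, a carbon-nitrogen bond forms, a carbon-carbon bond breaks and a hydrogen-nitrogen bond breaks; the members of its class, steps that start from two molecules, drawn from a public data set and recomputed here, share this pattern. The sorting looks at the changing bonds and at which of them share an atom, at nothing beyond in the molecules; the members hold up to 10 non-hydrogen atoms. One partner, `[H]/N=[CH:9]/[C:8](=C)C`, is an open-chain imine with a carbon-carbon double bond on its carbon side. Its C9 bears one hydrogen, a double bond to a nitrogen that carries a hydrogen of its own, and a single bond to C8. C8 bears a methyl group and a double bond to a methylene end. The other partner, `C[NH:4]N`, is methylhydrazine, two nitrogens joined by a single bond. Its N4 bears a methyl group, H4 and the amino group. At the saddle point the reacting atoms N4, H4, C9 and C8 form a ring of four atoms. In the product `C=[C:8](C)[N:4](C)N` the new N4-C8 bond stands at the carbon that also bears the methyl group and the methylene end, and N4 bears no hydrogen, only the methyl group, the amino group and C8. In the product `[CH2:9]=N`, methanimine, the new H4-C9 bond gives C9 two hydrogens beside its double bond to nitrogen. Both barriers are electronic energies in the gas phase, counted from the separated molecules, on geometries from B3LYP-D3(BJ)/def2-SVP. From M06-2X/def2-TZVP to ωB97M-V/def2-TZVP this step's barrier goes from 81.6 kcal/mol to 82.0 kcal/mol: by +0.4 kcal/mol. For that change the class's median is +0.6 kcal/mol over 90 steps computed alike; eight of ten lie between +0.1 kcal/mol and +1.1 kcal/mol; this step lies inside that span. For a next step of this class computed alike, add the class's median to its barrier at M06-2X/def2-TZVP and allow 0.5 kcal/mol either way for the barrier at ωB97M-V/def2-TZVP: of the steps counted, eight of ten or more bear that out. Left as it stands, this step's 81.6 kcal/mol at M06-2X/def2-TZVP lies 0.4 kcal/mol from its barrier at ωB97M-V/def2-TZVP; the class's median added gives a sum of 82.2 kcal/mol, 0.2 kcal/mol away: within the allowance. This step belongs to the 90 steps counted.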